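I start on the left of the drawing: `O=[c:7]1[o:6][n:5][c:2]([CH2:3]CC2CCC2)[o:8]1>>O=[C:7]=[O:6].C1CC(C[CH2:3][N:5]=[C:2]=[O:8])C1`. The ring holds five atoms: C2, N5, O6, C7 and O8. C7 is the carbonyl carbon. It carries an oxygen outside the ring, and it sits between O6 and O8. N5 is bonded to O6 on one side and to C2 on the other. C2 is bonded to O8 and carries the only substituent. That substituent starts with the methylene carbon C3, then comes a second methylene group, then a cyclobutane ring. The four-membered ring carries no label, and I set it aside.

Now the right side. Two molecules stand there. One is carbon dioxide, `O=[C:7]=[O:6]`: C7 with O6 and the oxygen it carried outside the ring. The other is `[O:8]=[C:2]=[N:5][CH2:3]CC1CCC1`. In it the atoms N5, C2 and O8 stay joined in that sequence, and C3 sits on N5. The step drawn here, read from left to right, is a loss of carbon dioxide from a dioxazolone to an isocyanate (the Lossen type).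

I list what must happen. C3 starts on C2 and ends on N5, so the chain changes its anchor from carbon to nitrogen. C3-N5 forms. C3-C2 breaks. N5-O6 breaks. C7-O8 breaks. That makes one bond formed and three broken. C2-O8 rises to a double bond. O6-C7 rises to a double bond. So the ring gives up two of its bonds and the chain shifts by one atom.

Several things stay open. Where on the path does the transition state lie? How high is it? Do the four bonds change together, or one after the other, and in what sequence? Is there a stop on the way, or one climb?

I need the ground rules for the numbers now. Charges are IAO charges and bond orders are Wiberg bond orders in the IAO basis. What follows is electronic energy at B3LYP-D3(BJ)/def2-SVP in the gas phase wherever nothing else is named, with each barrier counted from the minimum at the reactant end of the path.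

I go to the start of the stretch. There are four distances to look at: the gap between C3 and N5, and the three bonds that break. In the calculation, 2% into the stretch of the path in which the bonds change, the electronic energy at B3LYP-D3(BJ)/def2-SVP in the gas phase stands at 8.2 kcal/mol above the minimum at the reactant end of the path; C3-N5 is 2.41 Å long (bond order 0.01), C3-C2 is 1.51 Å long (1.00), N5-O6 is 1.48 Å long (0.93), C7-O8 is 1.57 Å long (0.78).

Now the top of the climb. Where is it? The transition state lies at 39% of the stretch of the path in which the bonds change. Judged by how far the bond changes have come, the transition state is central. How much energy does it take to get there? The calculation puts the climb at a barrier of 38.5 kcal/mol in electronic energy above the minimum at the reactant end of the path at B3LYP-D3(BJ)/def2-SVP in the gas phase. Beside it stands a barrier of 42.1 kcal/mol in electronic energy above the minimum at the reactant end of the path at ωB97M-V/def2-TZVP//B3LYP-D3(BJ)/def2-SVP in the gas phase.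

Next, the sequence of the bonds. I pair each ring bond that breaks with each bond at C3. Along the path C7-O8 changes before C3-C2, and along the path C3-N5 lags behind C7-O8. For the other ring bond, along the path N5-O6 changes before C3-N5, and along the path C3-C2 lags behind N5-O6.

How far along does each bond get to the midpoint of its change? I take the ring bonds. C7-O8 reaches half of its change at 18% of the stretch of the path in which the bonds change, and N5-O6 reaches half of its change at 32% of that stretch. Now the bonds at C3. C3-C2 reaches half of its change at 60% of that stretch, and C3-N5 reaches half of its change at 66% of that stretch.

Does the path stop at an intermediate on the way? The path has a single stage.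

One more place to look. I turn back to C3, bonded to C2 on the left of the drawing and to N5 on the right. The two ring bonds stay in view as well. Beyond the transition state, 76% into the stretch of the path in which the bonds change, the electronic energy at B3LYP-D3(BJ)/def2-SVP in the gas phase stands at 11.1 kcal/mol above the minimum at the reactant end of the path; C3-N5 is 1.82 Å long (bond order 0.62), C3-C2 is 1.87 Å long (0.27), N5-O6 is 2.50 Å long (0.01), C7-O8 is 2.52 Å long (0.02). At 76% of that stretch the path is not yet at its end: the energy there lies 54.6 kcal/mol above the minimum at the product end of the path. The step carries a -43.5 kcal/mol reaction energy in electronic energy between the minima at the two ends of the path at B3LYP-D3(BJ)/def2-SVP in the gas phase.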